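In `CC(=O)OC[S@:5]([CH2:2][CH:9]=[CH2:7])=[O:1]>>CC(=O)OC[S:5][O:1][CH2:7][CH:9]=[CH2:2]`, C7-O1 has to be made and C2-S5 has to be broken: what kind of step is this, and what barrier does it have?

As drawn, from left to right, this step is a [2,3]-sigmatropic rearrangement of an allylic sulfoxide or selenoxide (the Mislow-Evans type).

The reactant is an allyl sulfoxide. Its sulfur S5 carries the oxygen O1, the allyl chain through the methylene C2, and an acetoxymethyl group, whose methylene links S5 to the acetate oxygen. S5 is drawn as a stereocentre with a defined configuration. Along the allyl chain, C2 is bonded to the methine C9, and C9 is double-bonded to the terminal methylene C7. The product is a sulfenate ester, with S5 drawn as a two-coordinate sulfur with no configuration. S5-O1 drops to a single bond, C7-C9 drops to a single bond, and C9-C2 rises to a double bond. The allyl chain is attached through its other end: C7 is the methylene on oxygen, and C2 is the terminal methylene of the product. At the saddle point, the reacting atoms S5, O1, C7, C9 and C2 form a ring of five atoms.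

The zero of every barrier is the reactant at its lowest located minimum; nothing was optimised in a solvent model: the gas-phase geometries are kept, and the energy in such a model is computed on them as they are; the level is B3LYP-D3(BJ)/def2-SVP throughout, and the kind of energy is electronic.

The barrier of this step is 13.5 kcal/mol in the gas phase, 15.9 kcal/mol in a conductor-like polarizable continuum model of acetonitrile: the change of medium shifts the barrier by +2.4 kcal/mol.

With 157 steps of this class counted, the median shift of the barrier is +2.8 kcal/mol; eight of ten lie between +1.9 kcal/mol and +3.4 kcal/mol; this step is one of the counted; it lies within that span.

As for a further step of this class, add 2.8 kcal/mol to the value in the gas phase, and the result estimates that step's barrier in the conductor-like model of acetonitrile; the margin on that is 0.9 kcal/mol, the farthest that the span runs from its median; what the margin covers is the shift's spread among the counted steps, not a model's error.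

For the step at hand, 13.5 kcal/mol plus 2.8 kcal/mol gives 16.3 kcal/mol; computed in the conductor-like model of acetonitrile, the barrier is 15.9 kcal/mol; the two lie 0.4 kcal/mol apart, inside the margin; with nothing added the gap would be 2.4 kcal/mol. B3LYP-D3(BJ)/def2-SVP puts this step's gas-phase barrier too low: on the same geometries ωB97M-V/def2-TZVP gives 26.1 kcal/mol.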